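How high is the barrier of this step, when I keep meeting several different numbers for one and the same saddle point?

Begin with the ring of atoms in which the bonds change, and read it off the reaction as drawn: `COC(=O)C[N+:5](=[CH2:2])[O-:8].Fc1cc(F)cc([C:9]#[CH:7])c1>>COC(=O)C[N:5]1[CH2:2][C:9](c2cc(F)cc(F)c2)=[CH:7][O:8]1`. At the transition state the reacting atoms form a ring of five: C2, N5 and O8 come from the first partner, C7 and C9 from the second. As drawn, from left to right, this step is a 1,3-dipolar cycloaddition of a nitrone to an alkyne. Two bonds form, C2-C9 and O8-C7. C2-N5 drops to a single bond, and C7-C9 drops from a triple to a double bond. C9 carries the ring with the two fluorines, C7 carries a hydrogen, and the ester group stays on its side chain at N5.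

Three questions are open now. How high is the saddle point? From where is its height counted? How does the number respond to a change of method on the same geometries?

We need a convention before any energy: energies are given in electronic energy at ωB97M-V/def2-TZVP//B3LYP-D3(BJ)/def2-SVP in the gas phase and a barrier is counted from the separated molecules, unless something else is named. For this saddle point the calculation gives a barrier that comes to 10.0 kcal/mol above the separated molecules, in electronic energy at ωB97M-V/def2-TZVP//B3LYP-D3(BJ)/def2-SVP in the gas phase.

Now take the starting point of the count. The two partners also form a complex, a minimum at the reactant end of the path, and that minimum is a starting point of its own. Counted from there, the same saddle point has a barrier that comes to 17.4 kcal/mol above the complex of the two partners, in electronic energy at ωB97M-V/def2-TZVP//B3LYP-D3(BJ)/def2-SVP in the gas phase.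

How far apart do the two zeros lie? Look at the geometries' own method for that. Counted from the complex of the two partners the barrier in electronic energy at B3LYP-D3(BJ)/def2-SVP in the gas phase is 10.7 kcal/mol higher than counted from the separated molecules. The depth of the complex is no sharp number here: in a double-zeta basis close partners borrow each other's basis functions, and that lowers both the complex and the transition state by a few kcal/mol against the separated molecules.

Next, keep the structures fixed and exchange only the method. On the geometries optimised at B3LYP-D3(BJ)/def2-SVP, the saddle point's and those of the minima on both sides, the barrier in electronic energy above the separated molecules in the gas phase comes to 4.1 kcal/mol at B3LYP-D3(BJ)/def2-SVP, 3.3 kcal/mol at B3LYP-D3(BJ)/6-31G(d), 11.1 kcal/mol at M06-2X/def2-TZVP, 3.0 kcal/mol at PBE0-D3(BJ)/def2-SVP and 10.0 kcal/mol at ωB97M-V/def2-TZVP. Each method can then be set against the one that produced the geometries. Going from B3LYP-D3(BJ)/def2-SVP to B3LYP-D3(BJ)/6-31G(d)//B3LYP-D3(BJ)/def2-SVP, in electronic energy in the gas phase, moves the barrier, counted from the separated molecules, by 0.8 kcal/mol: the two values count as about the same. In the same way, going from B3LYP-D3(BJ)/def2-SVP to M06-2X/def2-TZVP//B3LYP-D3(BJ)/def2-SVP, in electronic energy in the gas phase, raises the barrier, counted from the separated molecules, by 7.0 kcal/mol. Likewise, going from B3LYP-D3(BJ)/def2-SVP to PBE0-D3(BJ)/def2-SVP//B3LYP-D3(BJ)/def2-SVP, in electronic energy in the gas phase, lowers the barrier, counted from the separated molecules, by 1.1 kcal/mol.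

Where does the step lead? It ends in the closed ring of `COC(=O)CN1CC(c2cc(F)cc(F)c2)=CO1`. The path shows a -44.5 kcal/mol reaction energy between the minima at the two ends of the path, in electronic energy at B3LYP-D3(BJ)/def2-SVP in the gas phase. The step has a -46.8 kcal/mol reaction energy between the minima at the two ends of the path, in electronic energy at ωB97M-V/def2-TZVP//B3LYP-D3(BJ)/def2-SVP in the gas phase.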